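`C/[CH:5]=[CH:7]/[CH:1]=[CH:2]/C=O.C[N:4]=[O:8]>>C[C@H:5]1[CH:7]=[CH:1][C@@H:2](C=O)[N:4](C)[O:8]1`

`CC(=O)/[CH:2]=[CH:1]/[CH:7]=[CH:5]/C.C[N:4]=[O:8]>>CC(=O)[C@H:2]1[CH:1]=[CH:7][C@@H:5](C)[O:8][N:4]1C`

As drawn, from left to right, either reaction is a hetero-Diels-Alder reaction of a diene with a heterodienophile.

The formyl member and the acetyl member share the same partner, nitrosomethane, with a methyl group on N4 and a double bond between N4 and O8. They also share the same carbon chain: a conjugated diene with double bonds at C2-C1 and C7-C5, joined by the single bond C1-C7, and a methyl group on C5. Two new bonds form, C2-N4 and C5-O8, and no bond breaks outright. C2-C1 drops to a single bond, and so do C7-C5 and N4-O8, while C1-C7 rises to a double bond. The one group that is changed sits on C2: a formyl group in the formyl member, an acetyl group in the acetyl member. C2 gains a bond, the one to N4, so the changed group stands directly on a reacting atom. Each product is a six-membered ring made of C2, C1, C7, C5, O8 and N4. The ring keeps its methyl groups on C5 and N4, and it carries the formyl or acetyl group on C2.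

One set of geometries, from B3LYP-D3(BJ)/def2-SVP, serves both kinds of energy, and the harmonic frequencies come from there too; the level and the medium stay the same throughout: B3LYP-D3(BJ)/def2-SVP, in the gas phase; two barriers that lie 1.0 kcal/mol or less apart count as too close to call; a barrier means, for both members, the height above the separated molecules; the zero-point-corrected energy is the electronic energy plus the zero-point energy of the harmonic vibrations.

The barriers in electronic energy are 6.2 kcal/mol for the formyl member and 3.8 kcal/mol for the acetyl member: the acetyl member has the lower barrier, by 2.4 kcal/mol.

For the formyl member the barrier in the zero-point-corrected energy is 8.9 kcal/mol, for the acetyl member it is 6.4 kcal/mol: the two lie 2.5 kcal/mol apart, and the acetyl member has the lower barrier.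

With the change of the kind of energy the formyl member's barrier moves by +2.7 kcal/mol and the acetyl member's by +2.6 kcal/mol: the gap (the acetyl member's barrier less the formyl member's) goes from -2.4 kcal/mol to -2.5 kcal/mol and so moves by 0.1 kcal/mol.

Among 509 counted pairs that 516 reactions of the class form, a single barrier moves by a median of 2.1 kcal/mol, the gap of a pair by a median of 0.2 kcal/mol, signs left aside; eight of ten gaps stay within 0.4 kcal/mol; where the gap is called in electronic energy, in 357 pairs, the order holds in the zero-point-corrected energy in 344, turns in none and is too close to call in 13; this pair is one of those counted.

Should a further pair of this class come up, carry the gap over from electronic energy to the zero-point-corrected energy unchanged and allow 0.4 kcal/mol, which covers eight cases of ten; a single barrier is another matter: its median move, 2.1 kcal/mol, is at least twice the gap's, 0.2 kcal/mol; these numbers are on the change of the kind of energy alone, not on how true the harmonic treatment is.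

Here the gap moves by 0.1 kcal/mol, which is within the allowance of 0.4 kcal/mol; and the order stands: the lower barrier is the acetyl member's in electronic energy and in the zero-point-corrected energy.

How often such an estimate holds was counted on some computed cases of the class; for further cases it may hold less often.

Outside that comparison, on the same geometries, the more reliable ωB97M-V/def2-TZVP gives electronic barriers of 15.9 kcal/mol for the formyl member and 13.1 kcal/mol for the acetyl member.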